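`CCC(=O)[C@H:7]1[CH2:8][C:3](C(F)(F)F)=[N:1]1>>CCC(=O)/[CH:7]=[N:1]/[C:3](C(F)(F)F)=[CH2:8]`

`Fc1c(F)c(F)c([C@@H:7]2[CH2:8][C:3](C(F)(F)F)=[N:1]2)c(F)c1F>>Fc1c(F)c(F)c(/[CH:7]=[N:1]/[C:3](C(F)(F)F)=[CH2:8])c(F)c1F`

The two reactions shown share their class: either one, taken from left to right as drawn, is a four-electron ring opening of a 1-azetine.

One group is swapped between the two reactions: the propanoyl member carries a propanoyl group on C7, and the pentafluorophenyl member carries a pentafluorophenyl ring there. On the left-hand side of each reaction stands a four-membered ring made of N1, C3, C8 and C7. Inside that ring C3 and N1 share a double bond. C3 also bears the trifluoromethyl group, C8 is a methylene carbon, and C7 bears one hydrogen beside the swapped group. On the right-hand side of each reaction stands an open chain: the swapped group on C7, then C7 joined to N1, N1 joined to C3, and C3 joined to the methylene end C8. One molecule goes in and one molecule comes out.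

The same bonds change in both members. C8-C7 breaks. N1-C7 rises to a double bond. C8-C3 rises to a double bond. C3-N1 drops to a single bond.

The swapped group sits directly on C7, an atom whose bonds change, on both sides. On the left, C7 is the ring carbon at one end of the breaking bond; on the right, it is the carbon of the new double bond to N1. In the propanoyl member the atom attached to C7 is the carbonyl carbon. In the pentafluorophenyl member it is a carbon of the six-membered ring, whose other five ring carbons each bear a fluorine.

Right-hand side less left-hand side, taken between the reactant and the product, each at its lowest located minimum: that is either member's reaction energy; the structures of reactants and products were optimised once, at B3LYP-D3(BJ)/def2-SVP, and their harmonic frequencies come from that level too; lower means further towards the negative; at 1.0 kcal/mol or less apart, two reaction energies are too close to call; neither the level nor the medium changes: each number is a reaction energy at B3LYP-D3(BJ)/def2-SVP in the gas phase; in the free energies the temperature is 298.15 K and each molecule is an ideal gas at 1 atm.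

In electronic energy the propanoyl member shows a reaction energy of -10.0 kcal/mol, the pentafluorophenyl member one of -11.2 kcal/mol; the pentafluorophenyl member's reaction energy is the lower of the two, by 1.2 kcal/mol.

In free energy the reaction energy of the propanoyl member is -10.4 kcal/mol and that of the pentafluorophenyl member -12.4 kcal/mol, so that the pentafluorophenyl member lies 2.0 kcal/mol lower.

The difference, the pentafluorophenyl member's reaction energy less the propanoyl member's, is itself a reaction energy: that of a formal exchange, the pentafluorophenyl member's reaction run forwards and the propanoyl member's run backwards.

The step from electronic energy to free energy changes the reaction energy of the propanoyl member by -0.4 kcal/mol and that of the pentafluorophenyl member by -1.2 kcal/mol: the difference goes from -1.2 kcal/mol to -2.0 kcal/mol, a change of 0.8 kcal/mol.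

Within the class (313 counted pairs from 264 reactions), the median shift of a reaction energy is 1.5 kcal/mol in size, the median change of a difference 0.4 kcal/mol; eight in ten differences change by 1.0 kcal/mol or less; ranking is possible in electronic energy for 232 pairs: in free energy the ranking comes out the same in 198, opposite in none, too close to call in 34; that count includes this pair.

For a pair of the class that was not counted, the difference in electronic energy serves as the estimate in free energy, to within 1.0 kcal/mol eight times out of ten; the lower member stays the lower in 198 of 232 pairs that can be ranked; the 0.4 kcal/mol of a difference compares with 1.5 kcal/mol for a reaction energy on its own: at least double; the counts compare one setting with the other and give no verdict on the harmonic treatment.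

This pair: a change of 0.8 kcal/mol in the difference, within the 1.0 kcal/mol that covers eight pairs in ten; and the pentafluorophenyl member keeps the lower reaction energy from electronic energy to free energy.

How often such an estimate holds was counted on some computed cases of the class; for further cases it may hold less often.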